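Start with the drawing, `C[N:4]=[N+:5]=[N-:3].Brc1ccc(C[C:1]#[CH:8])cc1>>C[n:4]1[n:5][n:3][cH:8][c:1]1Cc1ccc(Br)cc1`, and look at what sits on the reacting atoms. In the azide a methyl group hangs on N4, while N5 in the middle carries the formal plus charge and N3 at the end carries the formal minus charge, with no group on either. In the alkyne C8 is the open end and holds a hydrogen, and C1 carries a methylene link to a benzene ring with bromine at the position opposite. Two bonds have to form: N4-C1 forms and N3-C8 forms. The methyl group and the methylene link therefore end up on neighbouring atoms of the new ring, with the hydrogen on C8. C1-C8, the triple bond of the alkyne, ends up inside that ring, and so do N4-N5 and N5-N3.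

The step drawn here, read from left to right, is a 1,3-dipolar cycloaddition of an azide to an alkyne.

The saddle point and the minima on both sides were optimised at B3LYP-D3(BJ)/def2-SVP, and at the saddle point the reacting atoms form a ring of five atoms. The other two levels are single points on those structures. How high is the climb from the two starting molecules to the saddle point? What figure comes out at ωB97X-D/def2-SVP, and what figure at ωB97X-D/def2-TZVP? And how much energy lies between the two sides of the step at each of these levels?

The level is B3LYP-D3(BJ)/def2-SVP in the gas phase, the energies are given in electronic energy and a barrier is counted from the separated molecules, unless something else is named. The calculation gives a barrier that comes to 11.9 kcal/mol above the separated molecules, in electronic energy at B3LYP-D3(BJ)/def2-SVP in the gas phase. Next in line stands a barrier that comes to 15.8 kcal/mol above the separated molecules, in electronic energy at ωB97X-D/def2-SVP//B3LYP-D3(BJ)/def2-SVP in the gas phase. The third figure is a barrier that comes to 20.1 kcal/mol above the separated molecules, in electronic energy at ωB97X-D/def2-TZVP//B3LYP-D3(BJ)/def2-SVP in the gas phase.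

Now the two ends of the step, the product against the starting materials. The opening figure here is a reaction energy that comes to -76.7 kcal/mol between the separate, relaxed molecules of the two sides, in electronic energy at B3LYP-D3(BJ)/def2-SVP in the gas phase. Beside it stands a reaction energy that comes to -83.8 kcal/mol between the separate, relaxed molecules of the two sides, in electronic energy at ωB97X-D/def2-SVP//B3LYP-D3(BJ)/def2-SVP in the gas phase. The last of the three is a reaction energy that comes to -75.8 kcal/mol between the separate, relaxed molecules of the two sides, in electronic energy at ωB97X-D/def2-TZVP//B3LYP-D3(BJ)/def2-SVP in the gas phase.

Back to the barrier, set against the level at which the structures were optimised. From B3LYP-D3(BJ)/def2-SVP to ωB97X-D/def2-SVP//B3LYP-D3(BJ)/def2-SVP the barrier, counted from the separated molecules, rises by 3.9 kcal/mol; both barriers are in electronic energy in the gas phase. Taking the last level in the same way, from B3LYP-D3(BJ)/def2-SVP to ωB97X-D/def2-TZVP//B3LYP-D3(BJ)/def2-SVP the barrier, counted from the separated molecules, rises by 8.2 kcal/mol; both barriers are in electronic energy in the gas phase.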